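Two structures stand at the start: `[H]/N=[C:4](\C)[CH:6]=[C:8]=[NH:5]>>[H]/N=[C:4](\C)[NH:5][C:8]#[CH:6]`.

The forecaster thought of a shift of one carbon across a cumulated chain. Before leaning on that, what does the drawing itself say? On the left, C4 carries the methyl group and the imine nitrogen. It is also bonded to C6, which opens the chain of C6, C8 and N5, held by two double bonds. On the right, C4 is bonded to N5, and N5 is bonded to C8, which shares a triple bond with C6. One bond forms and one breaks: N5-C4 forms and C4-C6 breaks. In the same step C8-C6 rises to a triple bond and N5-C8 drops to a single bond. What does it take to carry C4 from C6 to N5?

The forecaster reasoned that the step would be a single concerted migration. The forecaster pictured C4 bridging C6 and N5 in a ring of four atoms, with C8 opposite. What would such a passage cost? The forecaster judged that shifts across units of this kind would be costly. It reasoned that C4 would have to slide over C8 with poor overlap at both ends at once. It argued that the four-membered arrangement would be tight and that the perpendicular pi systems of the chain would have to twist into alignment. It reasoned that the conjugation between the chain and the imine would be lost as well. The forecaster concluded that these costs would set the height of the barrier.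

How would the saddle point look? The forecaster reasoned that the tight bridge should leave both partial bonds fairly long and of similar length. It expected the breaking carbon-carbon bond to be a little longer than the forming carbon-nitrogen bond. It concluded that the saddle point should be central.

What has to be known now? There are three things: what the passage costs, where the two partial bonds stand, and how far each has come.

Energy comes first. The level is ωB97M-V/def2-TZVP//B3LYP-D3(BJ)/def2-SVP in the gas phase and the energies are given in electronic energy, unless something else is named; a barrier is counted from the minimum at the reactant end of the path. A sceptic asks about the two ends of the path before the crossing between them. The calculation gives a 13.2 kcal/mol reaction energy in electronic energy between the minima at the two ends of the path at ωB97M-V/def2-TZVP//B3LYP-D3(BJ)/def2-SVP in the gas phase. The crossing itself meets a 94.1 kcal/mol barrier in electronic energy above the minimum at the reactant end of the path at ωB97M-V/def2-TZVP//B3LYP-D3(BJ)/def2-SVP in the gas phase. The blind forecast of 55.0 kcal/mol for the barrier in electronic energy above the minimum at the reactant end of the path at ωB97M-V/def2-TZVP//B3LYP-D3(BJ)/def2-SVP in the gas phase came out 39.1 kcal/mol too low.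

The distances can be taken one at a time. Take the new bond. The path has N5-C4 measuring 1.40 Å at the product end of the path and N5-C4 measuring 2.07 Å at the transition state. The forecast of 1.90 Å for N5-C4 came out 0.17 Å too short.

Now the bond that C4 gives up. The optimised structures have C4-C6 measuring 1.47 Å at the reactant end of the path and C4-C6 measuring 2.30 Å at the transition state. The forecast of 2.05 Å for C4-C6 came out 0.25 Å too short.

What remains open is how the charge has moved and how much of each bond is left. The bond orders are of Wiberg's kind, in the IAO basis and the charges are IAO charges, at B3LYP-D3(BJ)/def2-SVP. At C4 the calculation has 0.19 e on C4 at the reactant end of the path and 0.34 e on C4 at the transition state. The chain end shows -0.29 e on C6 at the reactant end of the path and -0.31 e on C6 at the transition state. The other end of the chain shows -0.36 e on N5 at the reactant end of the path and -0.50 e on N5 at the transition state.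

Then the bonds themselves. Around C4 the computed values are a bond order of 0.27 for N5-C4 and a bond order of 0.20 for C4-C6. Along the chain they are a bond order of 2.15 for C8-C6 and a bond order of 1.31 for N5-C8.

How far along its road does each bond at C4 stand? N5-C4 has made 23% of its change in bond order, and C4-C6 has made 84% of its change in bond order. At the transition state, C4-C6 is further along than N5-C4. On average the two forming and breaking bonds stand at 53% of their change in bond order at the transition state, and the calculation adds a synchronicity of 0.42 at the transition state. The blind forecast that the transition state would be central holds: the saddle point is central.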